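Two bonds have to be made in `Br/[CH:5]=[CH:6]/[CH:8]=[CH2:9].O=C1C[C:7](=[CH2:1])C(=O)O1>>O=C1C[C@@:7]2(C(=O)O1)[C@@H:5](Br)[CH:6]=[CH:8][CH2:9][CH2:1]2`: C9-C1 and C5-C7. No atom leaves either molecule. C9-C8 drops to a single bond, C6-C5 drops to a single bond, C1-C7 drops to a single bond, and C8-C6 rises to a double bond.

What does the drawing itself settle? C9 and C5 are the two ends of the four-carbon chain of `[CH2:9]=[CH:8]/[CH:6]=[CH:5]/Br`, and C5 carries the bromine. C1 and C7 are the two carbons of the double bond of `[CH2:1]=[C:7]1CC(=O)OC1=O`, and C7 stands in a five-membered ring with two carbonyl groups. Once C9-C1 and C5-C7 exist, a six-membered ring closes through C5, C6, C8, C9, C1 and C7, and C7 belongs to both rings.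

As drawn, from left to right, this step is a Diels-Alder reaction.

A careful reader asks next where the geometries come from. The saddle point and the minima on both sides were optimised at B3LYP-D3(BJ)/def2-SVP, and every other level here is a single point on those geometries. At the saddle point the reacting atoms form a ring of six atoms, and its shape is exo.

Three questions are open. How high is the barrier at the geometry's own level? What number does B3LYP-D3(BJ)/def2-TZVP give? What number does PBE0-D3(BJ)/def2-TZVP give?

One convention has to be fixed before any answer: barriers are counted from the separated molecules; unless something else is named they are given in electronic energy, in the gas phase, at B3LYP-D3(BJ)/def2-SVP. For the geometry's own level the calculation gives a barrier in electronic energy above the separated molecules at B3LYP-D3(BJ)/def2-SVP in the gas phase that comes to 8.1 kcal/mol. The single point with the second basis set brings a barrier in electronic energy above the separated molecules at B3LYP-D3(BJ)/def2-TZVP//B3LYP-D3(BJ)/def2-SVP in the gas phase that comes to 12.1 kcal/mol. The third level, with the second functional on that basis set, brings a barrier in electronic energy above the separated molecules at PBE0-D3(BJ)/def2-TZVP//B3LYP-D3(BJ)/def2-SVP in the gas phase that comes to 9.5 kcal/mol.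

What separates the two ends of the step? The geometry's own level assigns it a reaction energy in electronic energy between the separate, relaxed molecules of the two sides at B3LYP-D3(BJ)/def2-SVP in the gas phase that comes to -47.4 kcal/mol. The second level assigns it a reaction energy in electronic energy between the separate, relaxed molecules of the two sides at B3LYP-D3(BJ)/def2-TZVP//B3LYP-D3(BJ)/def2-SVP in the gas phase that comes to -39.7 kcal/mol. The third level assigns it a reaction energy in electronic energy between the separate, relaxed molecules of the two sides at PBE0-D3(BJ)/def2-TZVP//B3LYP-D3(BJ)/def2-SVP in the gas phase that comes to -50.3 kcal/mol.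

One thing remains to be known: how far does each single point stand from the geometry's own level in the barrier? Taking the levels in the same order, set against B3LYP-D3(BJ)/def2-SVP, B3LYP-D3(BJ)/def2-TZVP//B3LYP-D3(BJ)/def2-SVP raises the barrier, counted from the separated molecules, by 4.0 kcal/mol, both in electronic energy in the gas phase. For the third level, set against B3LYP-D3(BJ)/def2-SVP, PBE0-D3(BJ)/def2-TZVP//B3LYP-D3(BJ)/def2-SVP raises the barrier, counted from the separated molecules, by 1.5 kcal/mol, both in electronic energy in the gas phase.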